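`O=[N+]([O-])c1ccc(S[C:9]([O:5][CH2:3][CH:7]=[CH2:8])=[S:1])cc1`

The ring of six reacting atoms at the saddle point of this step runs from S1 through C9, O5, C3, C7 and C8 back to S1, and the reaction that passes through it is drawn as `O=[N+]([O-])c1ccc(S[C:9]([O:5][CH2:3][CH:7]=[CH2:8])=[S:1])cc1>>O=[N+]([O-])c1ccc(S[C:9](=[O:5])[S:1][CH2:8][CH:7]=[CH2:3])cc1`. The reactant is `C=CCOC(=S)Sc1ccc([N+](=O)[O-])cc1` and the product is `C=CCSC(=O)Sc1ccc([N+](=O)[O-])cc1`. As drawn, from left to right, this step is a concerted [3,3] rearrangement of an O-allylic thiono compound to the S-allylic thiolo compound.

In the reactant, C9 is a thiocarbonyl carbon: it carries S1 by a double bond, O5 by a single bond and, as its third neighbour, the sulfur of an arylthio group. O5 carries the allyl chain, which runs from the methylene carbon C3 through the methine carbon C7 to the terminal methylene carbon C8, and the double bond of that chain stands between C7 and C8. S1 and C8 share no bond in this structure. In the product, C9 is a carbonyl carbon: it carries O5 by a double bond, S1 by a single bond, and the same arylthio sulfur. S1 now carries the allyl chain, attached through C8, and the double bond of the chain stands between C7 and C3.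

One single bond forms and one breaks: S1-C8 forms, and O5-C3 breaks. Around them, C9-O5 rises to a double bond and S1-C9 drops to a single bond. In the chain, C3-C7 rises to a double bond and C7-C8 drops to a single bond. The allyl chain is thereby turned end for end: the carbon once bound to oxygen becomes the terminal alkene carbon, and the former alkene terminus becomes the carbon bound to sulfur.

The three allyl carbons bear hydrogens alone beyond their chain and heteroatom bonds: C3 and C8 bear two each and C7 bears one, in both structures. The one substituent at the reacting atoms stands on C9. It is the arylthio group, whose sulfur is bonded to a benzene ring with a nitro group para to that sulfur. The nitro group is drawn with a positive nitrogen and one negative oxygen, and the whole arylthio group is the same on both sides of the arrow.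

Counted from the minimum at the reactant end of the path, the energies are electronic, at B3LYP-D3(BJ)/def2-SVP in the gas phase; how far a bond has come is measured by the share made of its change in Wiberg bond order from end to end of the path. This step's numbers are for its boat transition state. The step has a barrier of 24.4 kcal/mol and a reaction energy of -13.5 kcal/mol. At the saddle point S1-C8 measures 2.61 Å (bond order 0.28) and O5-C3 measures 1.91 Å (bond order 0.42). There the two forming and breaking bonds have come 41% of their way on the mean; in its class, 205 steps computed alike, the median is 42% and eight of ten lie between 40% and 44%: this step lies at the lower edge of that span, within a point of its end. Halved at the median of their reaction energies, -11.7 kcal/mol, these steps show a median of 41% at the saddle points of the more downhill half and of 43% in the other half: 2 points apart, the more downhill half the less far along, but step by step the tie is weak (a correlation of +0.47 between reaction energy and progress; under +0.50): in this class the two halves do not part clearly; this step is of the more downhill half. Three classes, computed alike and ordered by their median reaction energies, each with that median and, behind it, the median of how far the bonds have come at its saddle points: a 1,3-dipolar cycloaddition of a nitrile sulfide to an alkyne, 395 steps: -75.2 kcal/mol, 18%; this step's class, 205 steps: -11.7 kcal/mol, 42%; a retro-Diels-Alder loss of an alkyne from a 7-oxanorbornadiene to a furan, 224 steps: +11.2 kcal/mol, 60%. In 0 of every 100 steps of this step's class the bond that stands in S1-C8's place is further along at the saddle point than the one in O5-C3's, in 77 the other way round; in 23 the two are level or no call can be made; in this step O5-C3 is the further along. Within 2 points of the median of this step's class: there lie eight of ten or more of its steps, and so much a next step of the class has to allow for.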